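Question: what happens to the bonds in the step `C[N:2]=[N+:7]=[N-:6].CC[N:1]=[C:5]=S>>CC[n:1]1[n:2](C)[n:7][n:6][c:5]1=S`, where does its transition state lie, and how high is its barrier?

Two bonds have to form, N2-N1 and N6-C5, and no bond has to break. N1-C5 and N2-N7 each drop to a single bond. Partner A is `C[N:2]=[N+:7]=[N-:6]`, which bears N2, N6 and N7, and partner B is `CC[N:1]=[C:5]=S`, which bears N1 and C5. Partner A is a chain of three nitrogen atoms: N2 bears the methyl group, N7 in the middle carries the formal positive charge, and N6 at the far end carries the formal negative charge. In partner B, N1 bears the ethyl group and is doubly bonded to C5, and C5 is also doubly bonded to sulfur. Each end of the nitrogen chain has to reach one atom of the carbon-nitrogen double bond. The product is a five-membered ring, its formal charges are gone, and its carbon-sulfur double bond stays as drawn. As drawn, from left to right, this step is a 1,3-dipolar cycloaddition of an organic azide to an isothiocyanate. This way round at the carbon-nitrogen double bond is one of several ways in which these two partners could add: at either double bond of the isothiocyanate group, and either way round at each; calculation alone does not settle which way such partners take in an experiment.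

Does the change run through one stage or more? Along the path the bonds change in one stage. How long are the new bonds at the transition state? The optimised structure has a single imaginary frequency of 551i cm-1 and shows N2-N1 at 2.06 Å and N6-C5 at 1.87 Å at the transition state. The product end has N2-N1 measuring 1.36 Å at the product end of the path and N6-C5 measuring 1.40 Å.

How far have these bonds come? By bond order is meant the Wiberg bond order in the IAO basis, by charge the IAO charge, at B3LYP-D3(BJ)/def2-SVP. The bond order of N2-N1 at the transition state, 0.32, is smaller than that of N6-C5, 0.50. N2-N1 has made 30% of its change in bond order at the transition state, and N6-C5 has made 42% of its change in bond order. The old bonds of the two partners stand at N1-C5 with a bond order of 1.74 and N7-N6 with a bond order of 2.02. Where between reactant and product does this place the step? The two forming bonds have made 36% of their change in bond order on average, and this is an early transition state.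

Which partner gives electrons? Partner A has given up 0.15 e of charge at the transition state, and partner B has taken up 0.15 e of charge at the transition state. At the methyl-bearing nitrogen the calculation has -0.29 e on N2 at the reactant end of the path, then -0.10 e on N2 at the transition state.

How high is the climb? Unless something else is named, barriers are counted from the complex of the two partners and given in free energy (low modes after Grimme, 1 M), in the gas phase, at M06-2X/def2-TZVP//B3LYP-D3(BJ)/def2-SVP. The calculation gives a 52.4 kcal/mol barrier above the complex of the two partners, in free energy (low modes after Grimme, 1 M) at M06-2X/def2-TZVP//B3LYP-D3(BJ)/def2-SVP in the gas phase. Where does the step end? The computed path closes with a reaction energy that comes to 2.3 kcal/mol between the minima at the two ends of the path, in free energy (low modes after Grimme, 1 M) at M06-2X/def2-TZVP//B3LYP-D3(BJ)/def2-SVP in the gas phase.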